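Here is the step: `C[Si:9](C)(C)[O:7]/[CH:4]=[CH:5]\[C:8](c1ccccn1)=[O:3]>>C[Si:9](C)(C)[O:3]/[C:8](c1ccccn1)=[CH:5]\[CH:4]=[O:7]`. Start with the bonds that have to be made and broken: O3-Si9 forms and O7-Si9 breaks. The silyl group on Si9 therefore moves from O7 to O3. The chain between the two oxygens changes as well: C8-C5 rises to a double bond, C4-O7 rises to a double bond, O3-C8 drops to a single bond, and C5-C4 drops to a single bond. The pyridine ring stays on C8 throughout.

The step drawn here, read from left to right, is a 1,5-shift of a silyl group between the two oxygens of a silyl enol ether of a 1,3-dicarbonyl compound.

How high is the barrier of this step? Is that one number or several? Does it depend on the kind of energy, and on the point from which you count? Take these questions in turn.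

First, the convention: the level is ωB97M-V/def2-TZVP//B3LYP-D3(BJ)/def2-SVP in the gas phase and the energies are given in electronic energy, unless something else is named; a barrier is counted from the reactant at its lowest located minimum. On that footing, the step faces a 10.9 kcal/mol barrier in electronic energy above the reactant at its lowest located minimum at ωB97M-V/def2-TZVP//B3LYP-D3(BJ)/def2-SVP in the gas phase.

Now go from one kind of energy to the next. What does zero-point energy do? Going from electronic energy to electronic energy with zero-point energy at B3LYP-D3(BJ)/def2-SVP in the gas phase moves the barrier, counted from the reactant at its lowest located minimum, by 0.0 kcal/mol, which counts as about the same. Placed as a barrier, this kind of energy gives a 10.9 kcal/mol barrier in electronic energy with zero-point energy above the reactant at its lowest located minimum at ωB97M-V/def2-TZVP//B3LYP-D3(BJ)/def2-SVP in the gas phase.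

And enthalpy? Going from electronic energy to enthalpy at B3LYP-D3(BJ)/def2-SVP in the gas phase moves the barrier, counted from the reactant at its lowest located minimum, by 0.8 kcal/mol, which counts as about the same. The saddle point stands at a 10.1 kcal/mol barrier in enthalpy above the reactant at its lowest located minimum at ωB97M-V/def2-TZVP//B3LYP-D3(BJ)/def2-SVP in the gas phase.

What comes next? Going from electronic energy to free energy (harmonic, 1 atm) at B3LYP-D3(BJ)/def2-SVP in the gas phase raises the barrier, counted from the reactant at its lowest located minimum, by 2.1 kcal/mol. You can write that as a 13.0 kcal/mol barrier in free energy (harmonic, 1 atm) above the reactant at its lowest located minimum at ωB97M-V/def2-TZVP//B3LYP-D3(BJ)/def2-SVP in the gas phase.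

What happens when the low modes are treated after Grimme? Going from electronic energy to free energy (low modes after Grimme, 1 atm) at B3LYP-D3(BJ)/def2-SVP in the gas phase raises the barrier, counted from the reactant at its lowest located minimum, by 1.4 kcal/mol. As a barrier, you now have a 12.3 kcal/mol barrier in free energy (low modes after Grimme, 1 atm) above the reactant at its lowest located minimum at ωB97M-V/def2-TZVP//B3LYP-D3(BJ)/def2-SVP in the gas phase.

One setting remains. A standard state is the reference concentration at which each dissolved species is taken to stand when a free energy is quoted. With that reference, the harmonic treatment gives a 13.0 kcal/mol barrier in free energy (harmonic, 1 M) above the reactant at its lowest located minimum at ωB97M-V/def2-TZVP//B3LYP-D3(BJ)/def2-SVP in the gas phase. The Grimme treatment gives a 12.3 kcal/mol barrier in free energy (low modes after Grimme, 1 M) above the reactant at its lowest located minimum at ωB97M-V/def2-TZVP//B3LYP-D3(BJ)/def2-SVP in the gas phase.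

From where is all this counted? This step starts from one molecule, and so far the count has run from the reactant at its lowest located minimum. The minimum at the reactant end of the path is a starting point of its own. Counted from that point, the step has a 10.9 kcal/mol barrier in electronic energy above the minimum at the reactant end of the path at ωB97M-V/def2-TZVP//B3LYP-D3(BJ)/def2-SVP in the gas phase.

Where does the step lead? It ends at `C[Si](C)(C)O/C(=C\C=O)c1ccccn1`. The step has a 0.5 kcal/mol reaction energy in electronic energy between the minima at the two ends of the path at B3LYP-D3(BJ)/def2-SVP in the gas phase. The path has a 0.5 kcal/mol reaction energy in electronic energy between the minima at the two ends of the path at ωB97M-V/def2-TZVP//B3LYP-D3(BJ)/def2-SVP in the gas phase.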